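The same two molecules, `C[C:3]#[N+:2][CH2-:5]` and `C/[CH:1]=[CH:4]/OC(F)(F)F`, stand at the start of both paths, and what separates the paths is which end of the one meets which carbon of the other. In the three-atom unit of the nitrile ylide, C3 carries a methyl group, C5 is the methylene end and N2 stands between them. In the alkene, C1 carries a methyl group, C4 carries the trifluoromethoxy group, and C4-C1 is the double bond. Each end of the three-atom unit must find a carbon of the alkene, and that leaves two pairings. One path, drawn as `C[C:3]#[N+:2][CH2-:5].C/[CH:1]=[CH:4]/OC(F)(F)F>>C[C:3]1=[N:2][CH2:5][C@H:1](C)[C@H:4]1OC(F)(F)F`, forms C3-C4 and C5-C1, and the trifluoromethoxy-bearing carbon ends up at the substituted carbon. The other, drawn as `C[C:3]#[N+:2][CH2-:5].C/[CH:1]=[CH:4]/OC(F)(F)F>>C[C:3]1=[N:2][CH2:5][C@H:4](OC(F)(F)F)[C@H:1]1C`, forms C3-C1 and C5-C4, and the trifluoromethoxy-bearing carbon ends up at the unsubstituted carbon. On both paths C4-C1 drops to a single bond, and C3-N2 drops from a triple to a double bond. Either way the product is a five-membered ring with a methyl group and a trifluoromethoxy group on neighbouring ring carbons.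

In the discussion of these bonds, by bond order is meant the Wiberg bond order in the IAO basis, by charge the IAO charge, at B3LYP-D3(BJ)/def2-SVP. Two questions stay open. How far have the new bonds come at each transition state, and does one of them run ahead of its partner? And how high is each barrier, and can the two be told apart?

Take the path that forms C3-C4: C3-C4 has made 25% of its change in bond order at the transition state of the trifluoromethoxy-bearing carbon at substituted carbon path, and C5-C1 has made 25% of its change in bond order. Which of the two has come further? C5-C1 and C3-C4 are about equally far along at the transition state of the trifluoromethoxy-bearing carbon at substituted carbon path. On the path that forms C3-C1, C3-C1 has made 25% of its change in bond order at the transition state of the trifluoromethoxy-bearing carbon at unsubstituted carbon path, and C5-C4 has made 24% of its change in bond order. And between these two? At the transition state of the trifluoromethoxy-bearing carbon at unsubstituted carbon path, C3-C1 and C5-C4 are about equally far along. Where on the way to the product do the two saddle points stand? In the calculation, the transition state is early in both paths.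

Heights come next, and for them the setting, unless another is named: electronic energy, ωB97M-V/def2-TZVP//B3LYP-D3(BJ)/def2-SVP, the gas phase, with a barrier measured from the separated molecules. Both paths begin from one pair of separated molecules, and here the barrier in electronic energy above the separated molecules at ωB97M-V/def2-TZVP//B3LYP-D3(BJ)/def2-SVP in the gas phase on the trifluoromethoxy-bearing carbon at unsubstituted carbon path, 8.4 kcal/mol, and that on the trifluoromethoxy-bearing carbon at substituted carbon path, 8.3 kcal/mol, are about the same. Put as a gap, the barrier in electronic energy above the separated molecules at ωB97M-V/def2-TZVP//B3LYP-D3(BJ)/def2-SVP in the gas phase of the trifluoromethoxy-bearing carbon at substituted carbon path and that of the trifluoromethoxy-bearing carbon at unsubstituted carbon path lie 0.1 kcal/mol apart, which counts as about the same. As to the fork, the trifluoromethoxy-bearing carbon at substituted carbon path and the trifluoromethoxy-bearing carbon at unsubstituted carbon path lie too close to name a winner.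

What of the charges at the two transition states? For the two ends of the three-atom unit, the two paths are about the same in the charge on C3 and the charge on C5, all at the transition state. The alkene carbons remain. The path that forms C3-C4 has a charge of 0.01 e on C4 at the transition state of the trifluoromethoxy-bearing carbon at substituted carbon path and a charge of -0.20 e on C1. The path that forms C3-C1 has a charge of -0.01 e on C4 at the transition state of the trifluoromethoxy-bearing carbon at unsubstituted carbon path and a charge of -0.18 e on C1.

Beyond the transition states lie the two ring products, and for them the reaction energy in electronic energy between the separate, relaxed molecules of the two sides at ωB97M-V/def2-TZVP//B3LYP-D3(BJ)/def2-SVP in the gas phase on the trifluoromethoxy-bearing carbon at unsubstituted carbon path, -79.1 kcal/mol, and that on the trifluoromethoxy-bearing carbon at substituted carbon path, -78.7 kcal/mol, are about the same. The calculation also supplies barriers from the method of the geometries themselves, and there the barrier in electronic energy above the separated molecules at B3LYP-D3(BJ)/def2-SVP in the gas phase on the trifluoromethoxy-bearing carbon at unsubstituted carbon path, 4.6 kcal/mol, and that on the trifluoromethoxy-bearing carbon at substituted carbon path, 4.5 kcal/mol, are about the same.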